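`COC(=O)[C:4](C#N)=[N+:1]=[N-:3].C[CH:2]=[CH2:7]>>COC(=O)[C@:4]1(C#N)[N:1]=[N:3][CH2:7][C@@H:2]1C`

Which atom of the diazo group changes its charge by the largest amount on the way to the transition state?

A diazo compound whose diazo carbon bears a methyl ester group and a cyano group meets propene. As drawn, two bonds form, C4-C2 and N3-C7, and a ring of five atoms closes in the product.

As for the starting point of the two molecules, the reactant end of the path is one complex in which the two partners lie side by side.

The IAO charges on the labelled atoms, at B3LYP-D3(BJ)/def2-SVP, in e, each at the reactant end of the path, at the transition state and at the product end: C4 -0.15, -0.08, 0.00; N1 0.27, 0.10, -0.10; N3 0.00, -0.01, -0.07; C2 -0.11, -0.10, -0.10; C7 -0.31, -0.28, -0.17.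

N1 is the central nitrogen of the diazo group, drawn with a formal positive charge between the diazo carbon and the terminal nitrogen. In the calculation, on the way to the transition state N1 has become more negative by 0.17 e: the largest such shift among the labelled atoms.

The larger part of the shift in charge on the labelled atoms takes place after the transition state.

Bond by bond, the Wiberg order (IAO basis, at B3LYP-D3(BJ)/def2-SVP) at the reactant end of the path, the transition state, the product end: C4-C2 0.00, 0.32, 0.95; N3-C7 0.00, 0.43, 1.00; C4-N1 1.27, 1.13, 0.90; C2-C7 1.97, 1.49, 0.98; N1-N3 2.49, 2.28, 2.00.

C4-C2 joins the diazo carbon to the methyl-bearing carbon of propene, and N3-C7 joins the terminal nitrogen to the methylene end of the alkene.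

The synchronicity at the transition state is 0.88: it is counted only over the bonds that form or break (C4-C2 and N3-C7), not over those that only change their order, and 1 would mean that all of them have gone through the same share of their change in bond order.

Two of the changing bonds end at N1, one to the diazo carbon and one to the terminal nitrogen.

Reactant end of the path, transition state, product end: in that order, the sum of the Wiberg orders of the changing bonds that end at one atom: N1 (C4-N1 and N1-N3): 3.76, 3.41, 2.90, the transition state's neither the lowest nor the highest of the three by as much as 0.10.

For the closing of the ring at C4-C2 and N3-C7 the calculation gives a barrier of 20.8 kcal/mol in electronic energy above the separated molecules at ωB97M-V/def2-TZVP//B3LYP-D3(BJ)/def2-SVP in the gas phase.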